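A: How high is the barrier in this step?

B: We get there by way of the drawing. `[CoH:5]<-1(<-[CH:2](=[CH2:4]1)CN(C(=O)[C@]1(C[C@H]1CN)c1sccc1)CC)(<-[P:3](C)(C)C)(<-[C-]#[O+])<-[C-]#[O+]>>[Co:5](<-[P:3](C)(C)C)(<-[C-]#[O+])(<-[C-]#[O+])[C@H:2](CN(CC)C(=O)[C@@]1([C@@H](C1)CN)c1cccs1)[CH3:4]`

A: Read me the metal first. What sits on it?

B: The ligands on Co5 at the start include trimethylphosphine and two carbon monoxide ligands. Besides those, Co5 holds H5 and, side-on, the alkene C2-C4. C4 is a bare terminal methylene carbon. C2 carries a methylene group tied to a tertiary amide. The amide nitrogen bears an ethyl group, and the carbonyl carbon sits on a cyclopropane ring that holds a thienyl group and an aminomethyl group. In the end drawing, C2 is bonded to Co5 as an alkyl carbon, C4 is a methyl carbon, and the amide tail is unchanged.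

A: And which atoms take part?

B: What happens here is a hydride shift from cobalt to the end carbon of a bound alkene. C4-H5 forms, and Co5-H5 and Co5-C4 pass into an agostic contact.

A: What method lies behind the three points?

B: The neural network potential OrbMol v2 produced both geometries and energies; OrbMol v2 imitates ωB97M-V/def2-TZVPD, and a small network trained at this level on like steps corrected both geometries and energies.

A: Which spin state did it use?

B: All three points were calculated as singlets.

A: The drawing leaves the arrangement open. How does the alkene lie against the hydride?

B: At the start the alkene is already lined up with the bond from Co5 to H5.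

A: And where does the phosphine stand?

B: At the start P3 stands beside H5 on Co5, and at the end it still stands beside H5.

A: What does the end drawing hide?

B: It is not drawn, but at the end H5 and C4 are still held by Co5, an agostic contact.

A: Walk me through the shape, beginning with the atoms around H5.

B: At the outset Co5-H5 is 1.48 Å, at the top 1.50 Å, at the finish 1.73 Å. At the top C4-H5 is 1.63 Å, at the finish 1.17 Å. At the outset Co5-C4 is 2.18 Å, at the top 2.12 Å, at the finish 2.20 Å.

A: What happens to the alkene and the phosphine meanwhile?

B: At the outset C2-C4 is 1.37 Å, at the top 1.40 Å, at the finish 1.50 Å. Co5-C2 is 2.07 Å at the top and 1.96 Å at the finish. Co5-P3 is 2.20 Å at the top, against 2.17 Å at the outset and 2.26 Å at the finish.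

A: What are the angles at the top?

B: The angle C2-Co5-H5 measures 89° at the top, and at the top the angle Co5-H5-C4 comes to 85°.

A: Back to my question, then. What about the energies?

B: The measure is gas-phase electronic energy, from the starting minimum. The hydride has to clear a 3.1 kcal/mol barrier. The path began from a single starting conformer. The end lies 4.1 kcal/mol below the start, which leaves the product facing an activation barrier of 7.2 kcal/mol for the way back.

A: What must I keep in mind when reading those figures?

B: The electronic energies contain no zero-point energy, and a hydrogen moves in this step.

A: What about other forms of this complex, and other sites on the molecule?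

B: Forms with the ligands rearranged were not computed, and no other reactive group of the molecule was tried.

A: And the rest of the cycle?

B: Just this one step of the cycle was calculated. The calculation did not choose which carbon ends on cobalt; the drawing set it.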